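How high is the barrier of the step `C[C:9](=[CH2:3])[C:7](F)=[CH2:8].Clc1cccc(C[CH:4]=[O:2])c1>>C[C:9]1=[C:7](F)[CH2:8][O:2][C@H:4](Cc2cccc(Cl)c2)[CH2:3]1`, and which number deserves that name?

In the diene `[CH2:3]=[C:9](C)[C:7](=[CH2:8])F`, a methyl group sits on C9 and a fluorine on C7, the two inner carbons, while C3 and C8 are the methylene ends. In the aldehyde `[O:2]=[CH:4]Cc1cccc(Cl)c1`, C4 bears the oxygen O2, one hydrogen and a methylene group that leads to a chlorophenyl ring. The bonds C3-C4 and C8-O2 form, and C4-O2 drops to a single bond. C9-C7 rises to a double bond, while C3-C9 and C7-C8 drop to single bonds. The drawn product has a ring of six atoms. The step drawn here, read from left to right, is a hetero-Diels-Alder reaction of a diene with a heterodienophile.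

From the structures one would expect an aldehyde without a Lewis acid to be a poor partner. The forecaster reasoned that its carbonyl pi bond would be strong and that its lowest empty orbital would sit only moderately low. It expected the methyl and the fluorine to enrich the diene only slightly. The forecaster judged that the barrier should rest on the weak reactivity of the aldehyde. The forecaster reasoned that two pi bonds would give way to two sigma bonds. It expected the strong carbonyl pi bond to limit the energy gained, and it thought the new carbon-oxygen sigma bond would be ordinary. It reasoned that the substituted alkene in the product should help, and it judged that the step should release energy.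

Here the level is ωB97M-V/def2-TZVP//B3LYP-D3(BJ)/def2-SVP in the gas phase, energies are told in electronic energy and a barrier is measured from the separated molecules, save where something else is named. The calculation finds a barrier of 27.0 kcal/mol above the separated molecules, in electronic energy at ωB97M-V/def2-TZVP//B3LYP-D3(BJ)/def2-SVP in the gas phase. Concerning this barrier, the blind forecast of 27.0 kcal/mol for the barrier in electronic energy above the separated molecules at ωB97M-V/def2-TZVP//B3LYP-D3(BJ)/def2-SVP in the gas phase was exactly right, which counts as a hit.

The same saddle point can be quoted in other kinds of energy. Zero-point energy brings a barrier of 28.5 kcal/mol above the separated molecules, in electronic energy with zero-point energy at ωB97M-V/def2-TZVP//B3LYP-D3(BJ)/def2-SVP in the gas phase. Enthalpy gives a barrier of 27.9 kcal/mol above the separated molecules, in enthalpy at ωB97M-V/def2-TZVP//B3LYP-D3(BJ)/def2-SVP in the gas phase.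

The free energy of activation is the difference in free energy between the saddle point and the starting point, the quantity that enters the rate constant. The harmonic treatment yields a barrier of 42.0 kcal/mol above the separated molecules, in free energy (harmonic, 1 atm) at ωB97M-V/def2-TZVP//B3LYP-D3(BJ)/def2-SVP in the gas phase. The low modes after Grimme give a barrier of 42.7 kcal/mol above the separated molecules, in free energy (low modes after Grimme, 1 atm) at ωB97M-V/def2-TZVP//B3LYP-D3(BJ)/def2-SVP in the gas phase. The change of standard state comes next, with a barrier of 40.2 kcal/mol above the separated molecules, in free energy (harmonic, 1 M) at ωB97M-V/def2-TZVP//B3LYP-D3(BJ)/def2-SVP in the gas phase. Both treatments at once bring a barrier of 40.8 kcal/mol above the separated molecules, in free energy (low modes after Grimme, 1 M) at ωB97M-V/def2-TZVP//B3LYP-D3(BJ)/def2-SVP in the gas phase.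

The count also has a second possible starting point, the complex that the two molecules form. From there the saddle point stands at a barrier of 29.1 kcal/mol above the complex of the two partners, in electronic energy at ωB97M-V/def2-TZVP//B3LYP-D3(BJ)/def2-SVP in the gas phase. In free energy, this start gives a barrier of 32.5 kcal/mol above the complex of the two partners, in free energy (low modes after Grimme, 1 M) at ωB97M-V/def2-TZVP//B3LYP-D3(BJ)/def2-SVP in the gas phase.

The step leads to the ring product. The step has a reaction energy that comes to -28.0 kcal/mol between the separate, relaxed molecules of the two sides, in electronic energy at ωB97M-V/def2-TZVP//B3LYP-D3(BJ)/def2-SVP in the gas phase. On this quantity, the blind forecast of -18.0 kcal/mol for the reaction energy in electronic energy between the separate, relaxed molecules of the two sides at ωB97M-V/def2-TZVP//B3LYP-D3(BJ)/def2-SVP in the gas phase was 10.0 kcal/mol too high. The path has a reaction energy that comes to -23.4 kcal/mol between the minima at the two ends of the path, in electronic energy at ωB97M-V/def2-TZVP//B3LYP-D3(BJ)/def2-SVP in the gas phase. The geometry level has a reaction energy that comes to -22.5 kcal/mol between the minima at the two ends of the path, in electronic energy at B3LYP-D3(BJ)/def2-SVP in the gas phase.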